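Which groups sit at the reacting atoms in `C/[N:2]=[C:9](\C1CCC1)[O:4][C:5](C)=O>>C[N:2]([C:9](C1CCC1)=[O:4])[C:5](C)=O`? N2 carries a methyl group and is joined by a double bond to C9. C9 also bears a cyclobutyl group and O4. O4 links C9 to C5, the carbonyl carbon of an acetyl group, and C5 holds a methyl group and a carbonyl oxygen of its own.

The step drawn here, read from left to right, is a Mumm rearrangement.

What is each molecule? The reactant is an isoimide, with C9 as its imine carbon. The product is an imide: N2 bears its methyl group and two acyl groups, the cyclobutanecarbonyl group through C9 and the acetyl group through C5.

Which bonds change between these atoms? The acetyl carbon C5 passes from O4 to N2: N2-C5 forms and O4-C5 breaks. In the same step, C9-O4 rises to a double bond and C9-N2 drops to a single bond.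

As its zero a barrier has the reactant at its lowest located minimum; the level is B3LYP-D3(BJ)/def2-SVP throughout, and the kind of energy is electronic; the geometries are those optimised in the gas phase, and a solvent model enters by single-point energies on them. For this step a barrier of 16.6 kcal/mol in a conductor-like polarizable continuum model of acetonitrile stands beside one of 16.2 kcal/mol in the SMD (solvation model based on density) continuum model of acetonitrile, and the shift is -0.4 kcal/mol. Taking the 155 counted steps of the class together, this change of model moves the barrier by -0.5 kcal/mol in the median; -0.8 kcal/mol to -0.3 kcal/mol covers eight of ten steps; this step belongs to those counted and lies within that span. As for a further step of this class, to get the barrier in the SMD model of acetonitrile, take 0.5 kcal/mol off the one in the conductor-like model of acetonitrile; the margin on that is 0.3 kcal/mol (so far does the span reach from its median); the margin takes up the spread of the shift: how near a continuum model comes to a real solvent is another matter; more than half of the median shift is margin here (0.3 kcal/mol of 0.5 kcal/mol): the direction carries to a further step, the size much less so. Worked through for this step, 16.6 kcal/mol less 0.5 kcal/mol equals 16.1 kcal/mol; in the SMD model of acetonitrile the calculation finds 16.2 kcal/mol; the two lie 0.1 kcal/mol apart, inside the margin; with nothing taken off the gap would be 0.4 kcal/mol.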